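Start with the reacting atoms in `CC(=O)/[CH:2]=[N+:8](\C)[CH2-:4].CO[CH:1]=[CH2:9]>>CO[C@@H:1]1[C@H:2](C(C)=O)[N:8](C)[CH2:4][CH2:9]1`: C2 carries an acetyl group and one hydrogen, N8 beside it carries a methyl group, C4 is a methylene end, C1 carries a methoxy group and one hydrogen, and C9 is the terminal methylene of the alkene. The step drawn here, read from left to right, is a 1,3-dipolar cycloaddition of an azomethine ylide to an alkene. The ylide `CC(=O)/[CH:2]=[N+:8](\C)[CH2-:4]` has its three-atom stretch running C2, N8, C4: N8 bears the formal positive charge and a double bond to C2, and C4 bears the formal negative charge. The alkene `CO[CH:1]=[CH2:9]` brings C1 and C9, joined by its double bond, with the methoxy oxygen bound to C1. Two bonds form, C2-C1 and C4-C9, one at each end of the three-atom stretch. C1-C9 drops to a single bond. The product `CO[C@@H:1]1[C@H:2](C(C)=O)[N:8](C)[CH2:4][CH2:9]1` is a neutral five-membered ring of C1, C2, N8, C4 and C9: N8 is now an amine nitrogen with three single bonds, and C1 and C2 are neighbouring ring stereocentres, one bearing the methoxy group and the other the acetyl group. Counted from the separated molecules: electronic energies, gas phase, geometries from B3LYP-D3(BJ)/def2-SVP throughout. Between B3LYP/def2-SVP and B3LYP-D3(BJ)/def2-SVP this step's barrier moves by -8.6 kcal/mol: from 11.0 kcal/mol to 2.4 kcal/mol. Over 61 steps of the class, computed alike, that change has a median of -9.1 kcal/mol; its middle eight tenths run from -10.1 kcal/mol to -7.9 kcal/mol: this step lies inside that span. Add the class's median to a barrier at B3LYP/def2-SVP: in eight of ten or more of these steps the sum lay within 1.2 kcal/mol of the barrier at B3LYP-D3(BJ)/def2-SVP; on a next step of the class allow for as much. Left as it stands, this step's 11.0 kcal/mol at B3LYP/def2-SVP lies 8.6 kcal/mol from its barrier at B3LYP-D3(BJ)/def2-SVP; with the median added the sum reads 1.9 kcal/mol and misses by 0.5 kcal/mol: within the allowance. The 61 steps counted include this step.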